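What does the saddle point of this step look like, and how high does it stand? Let us put the step on the board: `N#C[C:1]1(C#N)[CH2:4][N:5]1c1ccc(-c2ccco2)cc1>>N#C[C-:1](C#N)[N+:5](c1ccc(-c2ccco2)cc1)=[CH2:4]`. The step drawn here, read from left to right, is a ring opening of an aziridine to an azomethine ylide.

We begin with the left side. The reactant holds a three-membered ring of two carbons and one nitrogen. C1 bears two cyano groups, C4 is a methylene, and N5 bears a benzene ring that carries a furan ring at the para position. Now the right side. The ring is gone, C1 still bears both cyano groups and has a formal negative charge, and N5 has a formal positive charge. Comparing the two drawings, we see that C1-C4 breaks. N5-C4 rises to a double bond.

That leaves several open questions on the board. How long is C1-C4 at the saddle point? How much of its bond order remains there, and what has become of N5-C4? Which end of the breaking bond takes up electrons on the way? Does the path pause anywhere?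

We take the length to begin with. The optimised structures have C1-C4 measuring 1.52 Å at the reactant end of the path and C1-C4 measuring 2.00 Å at the transition state.

For the remaining questions we need a convention. By bond order is meant the Wiberg bond order in the IAO basis, by charge the IAO charge, at B3LYP-D3(BJ)/def2-SVP. At the saddle point the calculation finds a bond order of 0.51 for C1-C4 at the transition state and a bond order of 1.23 for N5-C4. How far along its own road is the breaking bond? C1-C4 has covered 57% of the way to its product bond order. And where does the saddle point lie between the two ends of the step? This is a central transition state.

Now the electrons. The drawing on the right puts the formal negative charge on C1, so we look there and at its former partner. C1 goes from a charge of 0.05 e on C1 at the reactant end of the path to a charge of -0.04 e on C1 at the transition state. Its partner C4 goes from a charge of -0.12 e on C4 at the reactant end of the path to a charge of -0.10 e on C4 at the transition state.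

As for a pause on the way, the path runs in one stage.

That brings us to the question of height, and here we fix how we count. Energies are given in electronic energy with zero-point energy at ωB97X-D/def2-TZVP//B3LYP-D3(BJ)/def2-SVP in the gas phase, unless something else is named, and a barrier is counted from the reactant at its lowest located minimum. The climb to the saddle point comes out as a 29.3 kcal/mol barrier in electronic energy with zero-point energy above the reactant at its lowest located minimum at ωB97X-D/def2-TZVP//B3LYP-D3(BJ)/def2-SVP in the gas phase. And where does the step end, once the ring has opened? The calculation closes the step with a reaction energy of 4.7 kcal/mol in electronic energy with zero-point energy between the separate, relaxed molecules of the two sides at ωB97X-D/def2-TZVP//B3LYP-D3(BJ)/def2-SVP in the gas phase.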